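At the reactant end of the path no bond has started to change, and the molecule is `c1ccc(/[CH:1]=[CH:4]/[CH2:9][B:2]2OCCO2)nc1`. The whole step as drawn is `c1ccc(/[CH:1]=[CH:4]/[CH2:9][B:2]2OCCO2)nc1>>c1ccc([C@@H:1]([CH:4]=[CH2:9])[B:2]2OCCO2)nc1`. As drawn, from left to right, this step is a 1,3-borotropic shift of an allylboron compound.

What does the carbon chain carry? C1 bears one hydrogen and a pyridine ring, attached through the ring carbon next to the ring nitrogen. C1 is joined by a double bond to C4, which bears one hydrogen. The pyridine ring on C1 and the carbon C9 on C4 stand trans across that double bond. C9 is a methylene carbon, joined by single bonds to C4 and to B2.

What is the boron atom bonded to? B2 has three neighbours: C9 and two oxygen atoms. These two oxygens are linked to each other by a chain of two methylene carbons. The ring closed in this way counts five atoms, and it makes the boron end of the molecule a cyclic boronic ester.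

Which bonds change? Reading the two sides against each other, the B2-C1 bond forms and the B2-C9 bond breaks. One bond forms and one breaks. C9-C4 rises to a double bond, and C4-C1 drops to a single bond. The double bond of the chain thus moves by one position, while the boron group moves from one end of the three-carbon chain to the other. Reactant and product are isomers: nothing joins the molecule, nothing leaves it, and no bond to hydrogen changes.

What stands at the product end? The product is `[CH2:9]=[CH:4][C@@H:1]([B:2]1OCCO1)c1ccccn1`. C1 now bears four different groups: its hydrogen, the pyridine ring, B2 with its ring, and C4. It is drawn as a stereocentre of one defined configuration. C4 still bears one hydrogen, and C9 is now a terminal methylene carbon with two hydrogens, so C1 carries a vinyl group.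

Which groups sit at the reacting atoms? The pyridine ring sits on C1, the carbon that receives boron. C9, the carbon that gives boron up, bears two hydrogens and C4. C4, between them, bears one hydrogen on both sides of the step. The two oxygens stay on B2 throughout.

Energies are electronic, at B3LYP-D3(BJ)/def2-SVP in the gas phase, counted from the minimum at the reactant end of the path; how far a bond has come means the share made of its change in Wiberg bond order between the path's two ends. 40.5 kcal/mol is the barrier, +7.0 kcal/mol the reaction energy. At the saddle point B2-C1 measures 1.86 Å (bond order 0.46) and B2-C9 measures 1.90 Å (bond order 0.45).

51%: so far, on the mean, the two forming and breaking bonds have come at the saddle point; over 135 steps of the class, computed alike, the median is 54%, and the middle eight tenths run from 49% to 59%: this step lies inside that span. Up to a reaction energy of +4.5 kcal/mol, their median, these steps make up the less uphill half, with saddle points at a median of 52%; the other half at 54%: 2 points apart, the less uphill half the less far along, but step by step the tie is weak (a correlation of +0.49 between reaction energy and progress; under +0.50): in this class the two halves do not part clearly; this step is of the more uphill half. Over 154 classes computed alike the classes' saddle points lie at a median of 26% in the most downhill third of the classes, by their median reaction energies (-108.0 kcal/mol to -35.0 kcal/mol), of 39% in the middle third and of 51% in the third at the uphill end (-10.0 kcal/mol to +38.3 kcal/mol); this step's class, at +4.5 kcal/mol, stands in the last third; for related steps textbooks know this direction, the more downhill the earlier the saddle point, as the Hammond postulate. On a next step of this step's class allow for 5 points to either side of the class's median: eight of ten or more of its steps lie within that.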